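`C[C:3]1(C)[CH:1]=[CH:2][C:9](c2ncco2)=[CH:8][S:6]1>>C[C:3](C)=[CH:1]/[CH:2]=[C:9](/c1ncco1)[CH:8]=[S:6]`

`CC[C:9]1=[CH:8][S:6][C:3](C)(C)[CH:1]=[CH:2]1>>CC/[C:9]([CH:8]=[S:6])=[CH:2]/[CH:1]=[C:3](C)C`

The two reactions drawn here belong to one class: read from left to right, each is a six-electron ring opening of a 2H-thiopyran, in which the bond from sulfur to the saturated ring carbon breaks, to an open-chain thiocarbonyl compound with a cis middle double bond.

What stays the same in both reactions is the ring: six atoms, one sulfur and five carbons, with two methyl groups on the saturated carbon. In each reactant S6 is bonded to C8 and to the saturated carbon C3, and the two ring double bonds lie between C1 and C2 and between C9 and C8. One bond breaks, S6-C3, and no bond forms between atoms that were unconnected, so the ring opens to a chain. The double bonds shift along that chain: S6-C8, C3-C1 and C2-C9 each rise to a double bond, while C1-C2 and C9-C8 each drop to a single bond. The two reactions differ in one group, the one on C9. In the oxazol-2-yl member, C9 carries an oxazole ring, joined through the carbon between its nitrogen and oxygen; in the ethyl member, C9 carries an ethyl group. C9 is itself one of the reacting atoms, bonded to C2 and C8 and two bonds away from S6. Each product is an open chain with a carbon-sulfur double bond at the C8 end and the two methyl groups on C3 at the other end.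

The barriers are told in electronic energy, in the gas phase; the energies at both levels rest on the geometries optimised at B3LYP-D3(BJ)/def2-SVP; gaps of 1.0 kcal/mol or less are left uncalled; for either member a barrier is the height above the reactant at its lowest located minimum.

The barriers at M06-2X/def2-TZVP are 30.4 kcal/mol for the oxazol-2-yl member and 31.4 kcal/mol for the ethyl member; with 1.0 kcal/mol between the two, the barriers are too close to call.

At ωB97M-V/def2-TZVP the barrier is 31.6 kcal/mol for the oxazol-2-yl member and 32.9 kcal/mol for the ethyl member: the two lie 1.3 kcal/mol apart, and the oxazol-2-yl member has the lower barrier.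

Set against M06-2X/def2-TZVP, ωB97M-V/def2-TZVP moves the oxazol-2-yl member's barrier by +1.2 kcal/mol and the ethyl member's by +1.5 kcal/mol; the gap between the two, counted as the ethyl member's barrier less the oxazol-2-yl member's, changes from +1.0 kcal/mol to +1.3 kcal/mol, by 0.3 kcal/mol.

Taking the counted pairs of the class together, 263 pairs of 242 reactions, the sizes of the moves have these medians: 1.2 kcal/mol for a barrier, 0.2 kcal/mol for a gap; for eight of ten gaps the move is 0.4 kcal/mol or less; 154 of the pairs have a gap that is called at M06-2X/def2-TZVP: at ωB97M-V/def2-TZVP the order is kept in 148 of these, turned round in none and too close to call in 6; the count holds this pair too.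

For a further pair of this class, what the gap is at M06-2X/def2-TZVP serves as the estimate at ωB97M-V/def2-TZVP, and 0.4 kcal/mol is what eight of ten keep within; a barrier by itself moves by 1.2 kcal/mol in the median, at least twice as far as a gap (0.2 kcal/mol); none of these numbers says how accurate either level is.

This pair's own move of the gap, 0.3 kcal/mol, lies within the 0.4 kcal/mol of eight in ten; at M06-2X/def2-TZVP the two are too close to call; at ωB97M-V/def2-TZVP the oxazol-2-yl member has the lower barrier.

How often such an estimate holds was counted on some computed cases of the class; for further cases it may hold less often.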